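The forecaster thought first of a dipole adding across a sigma bond where a pi bond would be the usual partner. The two reactants are `C/[N:7]=[N+:2](\C)[CH2-:3]` and `N[CH:5]=O`, and the single product is `C[N:7]([C:5](N)=O)[N:2](C)[CH3:3]`. Read off the drawn structures, C3 is the formally negative methylene carbon, N2 the formally positive nitrogen next to it, and N7 the nitrogen at the other terminus of the three-atom unit. In the second reactant C5 is the carbonyl carbon, which bears the amino group and H5. Between reactant and product pictures, C3-H5 forms, N7-C5 forms and C5-H5 breaks. In the drawing N7-N2 drops to a single bond. The reacting atoms at the saddle point form a ring of five atoms.

The forecaster reasoned that cleaving a strong sigma bond should cost more than an ordinary dipolar addition does. It thought that the formyl bond to hydrogen is weak for its kind, and it thought that the carbonyl carbon is electrophilic though tempered by donation from the amino group. The forecaster judged the dipole to be a reactive species of high energy and the product a stable one. The step was therefore expected to release much energy, and the forecaster concluded that the transition state should lie on the reactant side, that is, early. The hydrogen was expected to sit somewhat nearer to C5 than to C3, so that the new bond to C3 would be long. The forecaster argued that the acyl carbon should become available for bonding only as the hydrogen departs, and it reasoned that the contact between nitrogen and carbon would stand above its final length. The forecaster assumed that attraction between the assembled partners would take something off the barrier. Weighing the cost of the sigma bond against the driving force, the forecaster guessed its barrier.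

The saddle point and the energies are the RGD1 data set's: electronic energies at B3LYP-D3/TZVP in the gas phase, each side as the set optimised it, each molecule on its own. The set assigned the saddle point to this reaction with a trained classifier and reports no path followed from it at a DFT level. Bond orders (Wiberg, IAO basis) and IAO charges are ours, at B3LYP-D3(BJ)/def2-SVP on the set's geometries.

The geometry of the five-membered ring comes before the energies. On the hydrogen's new partner, the optimised saddle point has C3-H5 at 1.41 Å at the transition state. The forecast of 1.55 Å for C3-H5 was 0.14 Å too long, which counts as a hit. The bond that H5 gives up appears in the same structure as C5-H5 at 1.38 Å. The heavy-atom contact is found with N7-C5 at 2.08 Å. For this distance, the forecast of 2.15 Å for N7-C5 was 0.07 Å too long, which counts as a hit.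

The bond orders describe the same picture in another measure. The computed values include a bond order of 0.46 for C3-H5, a bond order of 0.38 for N7-C5 and a bond order of 0.47 for C5-H5. Within the former dipole the analysis assigns a bond order of 1.23 for C3-N2 and a bond order of 1.22 for N7-N2. Expressed as shares of the change between the reactant and product pictures, C3-H5 has made 48% of its change in bond order, and N7-C5 has made 41% of its change in bond order. For the breaking bond, C5-H5 has made 48% of its change in bond order. On average the three forming and breaking bonds stand at 45% of their change in bond order. The spread among the changing bonds is summarised by a synchronicity of 0.95 at the transition state. Concerning the position of the saddle point, the blind forecast that the transition state would be early does not hold: the saddle point is central.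

The energies remain. The data set's values amount to a -49.6 kcal/mol reaction energy. For the back reaction they yield a reverse barrier above the product that comes to 73.4 kcal/mol. In the forward direction the calculation gives a barrier above the separate reactants that comes to 23.8 kcal/mol. The blind forecast of 27.0 kcal/mol for the barrier was 3.2 kcal/mol too high.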